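At the reactant end of the path stands `C/[CH:6]=[CH:5]/[C:2](N)=[CH2:3]`, an open chain of carbon atoms. C3 is a terminal methylene carbon, joined by a double bond to C2, which bears the amino group. C2 is joined by a single bond to C5, and C5 by a double bond to C6, which bears the methyl group. C3 and C6 are the two ends of the four-carbon unit, and nothing links them.

The product is `C[CH:6]1[CH2:3][C:2](N)=[CH:5]1`. Reading one structure against the other gives the list of changes. C6-C3 forms, and a ring of four atoms closes: C6, C3, C2 and C5. C2-C3 drops to a single bond. C2-C5 rises to a double bond. C5-C6 drops to a single bond. The amino group stays on C2 and the methyl group on C6. The whole reaction is `C/[CH:6]=[CH:5]/[C:2](N)=[CH2:3]>>C[CH:6]1[CH2:3][C:2](N)=[CH:5]1`.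

What is open? How high is the climb to the top of the path? Where on the path does the top lie? Do the four bonds change in one go or in separate phases? And how close have C6 and C3 come at the points that matter?

Two conventions are needed for what comes next. For the bonds, charges are IAO charges and bond orders are Wiberg bond orders in the IAO basis. For the energies, unless something else is named, an energy here is an electronic energy at B3LYP-D3(BJ)/def2-SVP in the gas phase, and a barrier is counted from the minimum at the reactant end of the path.

The manner of the change is settled by the calculation as a whole: along the path the bonds change in one stage.

Now to the new bond itself, the only one on the list that does not exist in the open chain. The thing to look at is the gap between the methylene carbon and the methyl-bearing carbon, and how much bonding already spans it. The calculation gives a point near the middle of the stretch: at 51% of the stretch of the path in which the bonds change the electronic energy at B3LYP-D3(BJ)/def2-SVP in the gas phase is 40.9 kcal/mol above the minimum at the reactant end of the path, with C6-C3 at 2.20 Å (bond order 0.52).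

Where is the top of the path? According to the calculation, the transition state comes at 57% of the stretch of the path in which the bonds change. In terms of the bonds, judged by how far the bond changes have come, the transition state is central.

How high is that top? The calculation gives a barrier of 41.2 kcal/mol in electronic energy above the minimum at the reactant end of the path at B3LYP-D3(BJ)/def2-SVP in the gas phase. On the same geometries, a second calculation gives a barrier of 42.0 kcal/mol in electronic energy above the minimum at the reactant end of the path at ωB97M-V/def2-TZVP//B3LYP-D3(BJ)/def2-SVP in the gas phase.

What remains is the far side of the top, toward the closed ring. The same pair of atoms is the one to watch, along with the energy of the molecule there. In the calculation, at 77% of the stretch of the path in which the bonds change the electronic energy at B3LYP-D3(BJ)/def2-SVP in the gas phase is 35.7 kcal/mol above the minimum at the reactant end of the path, with C6-C3 at 1.98 Å (bond order 0.82).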